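In `C[SiH:1](C)[O:9]/[CH:3]=[CH:4]\[CH:7]=[N:2]\c1cc(F)cc(F)c1>>C[SiH:1](C)[N:2](c1cc(F)cc(F)c1)/[CH:7]=[CH:4]\[CH:3]=[O:9]`, the bond to make is N2-Si1 and the bond to break is O9-Si1. As drawn, from left to right, this step is a 1,5-shift of a silyl group from oxygen to nitrogen. The reactant is an open chain with silicon at one end and an aryl group on the nitrogen at the other. Si1 carries one hydrogen and two methyl groups, and its fourth bond goes to O9. O9 sits on C3, a vinyl carbon with one hydrogen, and C3 is double-bonded to C4, which also carries one hydrogen. As drawn, O9 and C7 stand cis across that double bond. C7 carries one hydrogen, has a single bond to C4 and is double-bonded to N2, the nitrogen of an imine. N2 bears a benzene ring with two fluorines, each meta to the ring carbon attached to N2. No atom in the reactant carries a formal charge. In the product, N2 has three single bonds, to Si1, to the aryl ring and to C7. N2-C7 drops to a single bond, C7-C4 rises to a double bond, C4-C3 drops to a single bond and C3-O9 rises to a double bond. O9 now has no bond to silicon and is the oxygen of an aldehyde at C3. The new double bond has N2 and C3 cis across it as drawn. Gas phase, electronic energies, barriers from the reactant at its lowest located minimum; the geometries come from B3LYP-D3(BJ)/def2-SVP. 9.7 kcal/mol at B3LYP/def2-SVP, 8.0 kcal/mol at B3LYP-D3(BJ)/def2-SVP: this step's barrier moves by -1.7 kcal/mol between the two. Of its class 64 steps are computed alike: for them that move has a median of -1.5 kcal/mol, and eight of ten lie between -4.2 kcal/mol and -0.7 kcal/mol: this step lies inside that span. A median move of -1.5 kcal/mol is less than the scatter around it: the allowance counts for more than the median; for a next step computed alike expect the barrier at B3LYP-D3(BJ)/def2-SVP within 2.7 kcal/mol of its barrier at B3LYP/def2-SVP plus the class's median: of the steps counted, eight of ten or more bear that out. This step's own barriers, 9.7 kcal/mol at B3LYP/def2-SVP and 8.0 kcal/mol at B3LYP-D3(BJ)/def2-SVP, differ by 1.7 kcal/mol; adding the median gives 8.2 kcal/mol and leaves 0.2 kcal/mol: within the allowance. This step belongs to the 64 steps counted.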